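`[BH3-:1][NH3+:6].C1CC[C:9](=[O:5])C1`

The question is how high the barrier of this step stands and which numbers can carry that name. Boron B1 bears H1 and is joined to nitrogen N6, which bears H6. The partner is cyclopentanone, a five-membered ring. Its carbonyl carbon C9 carries O5 through a double bond. Drawn out, the reaction is `[BH3-:1][NH3+:6].C1CC[C:9](=[O:5])C1>>[BH2:1][NH2:6].C1CC[CH:9]([OH:5])C1`. The step drawn here, read from left to right, is a transfer of two hydrogens from an amine borane to a carbonyl group. The bonds H6-O5 and H1-C9 form, H6-N6 and B1-H1 break, and C9-O5 drops to a single bond.

The forecaster reasoned that bringing two molecules together would cost translational freedom. It expected further cost from geometric reorganisation and from stretching a boron-hydrogen bond that would not be especially weak. The forecaster judged that C9 would be only moderately electrophilic. It thought that the hydrogens would move over short distances. For the reaction energy, the forecaster reasoned that release of hydrogen into a boron-nitrogen double bond would be mildly uphill. It expected reduction of the ketone to the secondary alcohol to be downhill by somewhat more. The whole step should therefore be downhill.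

Unless something else is named, an energy here is an electronic energy at ωB97M-V/def2-TZVP on geometries from B3LYP-D3(BJ)/def2-SVP in the gas phase, and a barrier is counted from the separated molecules. For the bare electronic energy the calculation gives an 8.3 kcal/mol barrier in electronic energy above the separated molecules at ωB97M-V/def2-TZVP//B3LYP-D3(BJ)/def2-SVP in the gas phase. The blind forecast of 26.0 kcal/mol for the barrier in electronic energy above the separated molecules at ωB97M-V/def2-TZVP//B3LYP-D3(BJ)/def2-SVP in the gas phase came out 17.7 kcal/mol too high.

Zero-point energy is the vibrational energy that a molecule retains even in its lowest vibrational state. Including it brings a 7.5 kcal/mol barrier in electronic energy with zero-point energy above the separated molecules at ωB97M-V/def2-TZVP//B3LYP-D3(BJ)/def2-SVP in the gas phase. As a shift, going from electronic energy to electronic energy with zero-point energy at B3LYP-D3(BJ)/def2-SVP in the gas phase moves the barrier, counted from the separated molecules, by 0.7 kcal/mol, which counts as about the same. Enthalpy comes next, with a 6.6 kcal/mol barrier in enthalpy above the separated molecules at ωB97M-V/def2-TZVP//B3LYP-D3(BJ)/def2-SVP in the gas phase. In terms of the shift, going from electronic energy to enthalpy at B3LYP-D3(BJ)/def2-SVP in the gas phase lowers the barrier, counted from the separated molecules, by 1.7 kcal/mol. Free energy brings an 18.0 kcal/mol barrier in free energy (harmonic, 1 atm) above the separated molecules at ωB97M-V/def2-TZVP//B3LYP-D3(BJ)/def2-SVP in the gas phase. Going from electronic energy to free energy (harmonic, 1 atm) at B3LYP-D3(BJ)/def2-SVP in the gas phase raises the barrier, counted from the separated molecules, by 9.7 kcal/mol. The low modes after Grimme give an 18.6 kcal/mol barrier in free energy (low modes after Grimme, 1 atm) above the separated molecules at ωB97M-V/def2-TZVP//B3LYP-D3(BJ)/def2-SVP in the gas phase. The standard state is the last term to change. The harmonic treatment then gives a 16.1 kcal/mol barrier in free energy (harmonic, 1 M) above the separated molecules at ωB97M-V/def2-TZVP//B3LYP-D3(BJ)/def2-SVP in the gas phase. The treatment after Grimme gives a 16.7 kcal/mol barrier in free energy (low modes after Grimme, 1 M) above the separated molecules at ωB97M-V/def2-TZVP//B3LYP-D3(BJ)/def2-SVP in the gas phase.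

What remains is where the step leads. The path ends with a reaction energy of -9.0 kcal/mol in electronic energy between the minima at the two ends of the path at ωB97M-V/def2-TZVP//B3LYP-D3(BJ)/def2-SVP in the gas phase. Beside it stands a reaction energy of -7.1 kcal/mol in electronic energy between the minima at the two ends of the path at B3LYP-D3(BJ)/def2-SVP in the gas phase. The calculation also holds a reaction energy of -16.5 kcal/mol in electronic energy between the separate, relaxed molecules of the two sides at ωB97M-V/def2-TZVP//B3LYP-D3(BJ)/def2-SVP in the gas phase. The blind forecast of -10.0 kcal/mol for the reaction energy in electronic energy between the separate, relaxed molecules of the two sides at ωB97M-V/def2-TZVP//B3LYP-D3(BJ)/def2-SVP in the gas phase came out 6.5 kcal/mol too high.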